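Question: for the cleavage `C[C:5]1(C)[C:1](=O)[CH2:6][C@@H:2]1N>>C[C:5](C)=[CH:2]N.O=[C:1]=[CH2:6]`, how high is the barrier, and how does the number depend on the level at which it is evaluated?

Answer. Two bonds have to go: C5-C1 breaks and C2-C6 breaks. These are the two ring bonds that lie opposite each other in the cyclobutanone `C[C:5]1(C)[C:1](=O)[CH2:6][C@@H:2]1N`. C5 carries the two methyl groups and is joined to the carbonyl carbon C1. C2 carries the amino group and is joined to the methylene carbon C6. The two ring bonds that remain each take on a further bond: C5-C2 rises to a double bond in `C[C:5](C)=[CH:2]N`, and C6-C1 rises to a double bond in the ketene `O=[C:1]=[CH2:6]`. One molecule therefore becomes two, and no bond forms between atoms that were apart in the reactant. At the saddle point the reacting atoms C1, C5, C2 and C6 form a ring of four atoms.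

The saddle point and the minima on both sides of it were optimised at B3LYP-D3(BJ)/def2-SVP; every other level enters as a single point on those geometries. What does the climb to the saddle point cost, and where does the product end of the path lie? A convention comes before the energies: what follows is electronic energy at B3LYP-D3(BJ)/def2-SVP in the gas phase wherever nothing else is named, with each barrier counted from the minimum at the reactant end of the path. For the climb the calculation finds a barrier in electronic energy above the minimum at the reactant end of the path at B3LYP-D3(BJ)/def2-SVP in the gas phase that comes to 31.5 kcal/mol. The two ends of the path are separated by a reaction energy of 14.8 kcal/mol in electronic energy between the minima at the two ends of the path at B3LYP-D3(BJ)/def2-SVP in the gas phase.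

What do the other two levels give on the same structures? Taking them by name, the next entry is a barrier in electronic energy above the minimum at the reactant end of the path at M06-2X/def2-TZVP//B3LYP-D3(BJ)/def2-SVP in the gas phase that comes to 36.6 kcal/mol. As for the shift, set against B3LYP-D3(BJ)/def2-SVP, M06-2X/def2-TZVP//B3LYP-D3(BJ)/def2-SVP raises the barrier, counted from the minimum at the reactant end of the path, by 5.1 kcal/mol, both in electronic energy in the gas phase. For the products this level yields a reaction energy of 15.8 kcal/mol in electronic energy between the minima at the two ends of the path at M06-2X/def2-TZVP//B3LYP-D3(BJ)/def2-SVP in the gas phase.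

The third level returns a barrier in electronic energy above the minimum at the reactant end of the path at ωB97M-V/def2-TZVP//B3LYP-D3(BJ)/def2-SVP in the gas phase that comes to 38.7 kcal/mol. Alongside it stands a reaction energy of 19.0 kcal/mol in electronic energy between the minima at the two ends of the path at ωB97M-V/def2-TZVP//B3LYP-D3(BJ)/def2-SVP in the gas phase. As for the shift at the saddle point, set against B3LYP-D3(BJ)/def2-SVP, ωB97M-V/def2-TZVP//B3LYP-D3(BJ)/def2-SVP raises the barrier, counted from the minimum at the reactant end of the path, by 7.2 kcal/mol, both in electronic energy in the gas phase.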